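What can be read off the drawing before any energy is asked for? The dipole `C=C[C:3]#[N+:4][O-:2]` carries a vinyl group on C3, which is joined to N4, and N4 to the terminal oxygen O2. The alkene `[CH2:1]=[C:9](Cl)C=O` has an unsubstituted methylene end, C1, and a carbon C9 that bears both a chlorine and an aldehyde group. C3-C1 forms and O2-C9 forms, so a five-membered ring closes in `C=C[C:3]1=[N:4][O:2][C@@:9](Cl)(C=O)[CH2:1]1`, with C9 as a quaternary stereocentre.

How high should the climb be, judged from the drawing alone? The forecaster reasoned that chlorine and aldehyde both make the alkene more reactive toward the dipole. It reasoned that the s-cis arrangement keeps the conjugation of the enal at small cost, so a fairly low climb was expected. For the reaction energy the forecaster argued that two pi bonds are traded for two sigma bonds, so a strong release of energy was expected. It thought that the lost conjugation of the enal and the new quaternary centre would temper this release slightly.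

Before a number can be weighed, its convention has to be known: unless something else is named, an energy here is an electronic energy at ωB97M-V/def2-TZVP on geometries from B3LYP-D3(BJ)/def2-SVP in the gas phase, and a barrier is counted from the separated molecules. For this saddle point, with its ring of five reacting atoms, the calculation gives a barrier of 9.8 kcal/mol in electronic energy above the separated molecules at ωB97M-V/def2-TZVP//B3LYP-D3(BJ)/def2-SVP in the gas phase. On the climb, the blind forecast of 11.0 kcal/mol for the barrier in electronic energy above the separated molecules at ωB97M-V/def2-TZVP//B3LYP-D3(BJ)/def2-SVP in the gas phase was 1.2 kcal/mol too high, which counts as a hit. The far side of the step lies at a reaction energy of -51.8 kcal/mol in electronic energy between the separate, relaxed molecules of the two sides at ωB97M-V/def2-TZVP//B3LYP-D3(BJ)/def2-SVP in the gas phase. The blind forecast of -42.0 kcal/mol for the reaction energy in electronic energy between the separate, relaxed molecules of the two sides at ωB97M-V/def2-TZVP//B3LYP-D3(BJ)/def2-SVP in the gas phase was 9.8 kcal/mol too high.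

What becomes of the same saddle point in another kind of energy? With the vibrational ground state counted in, going from electronic energy to electronic energy with zero-point energy at B3LYP-D3(BJ)/def2-SVP in the gas phase moves the barrier, counted from the separated molecules, by 1.0 kcal/mol, which counts as about the same. The enthalpy of activation is the difference in heat content between the saddle point and the starting molecules, thermal energy included. Here going from electronic energy to enthalpy at B3LYP-D3(BJ)/def2-SVP in the gas phase moves the barrier, counted from the separated molecules, by 0.5 kcal/mol, which counts as about the same. Next comes the free energy: going from electronic energy to free energy (harmonic, 1 atm) at B3LYP-D3(BJ)/def2-SVP in the gas phase raises the barrier, counted from the separated molecules, by 13.5 kcal/mol. With the low modes treated after Grimme and the standard state changed, the computed result is a barrier of 21.9 kcal/mol in free energy (low modes after Grimme, 1 M) above the separated molecules at ωB97M-V/def2-TZVP//B3LYP-D3(BJ)/def2-SVP in the gas phase.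

What do other levels say on the same geometries? Side by side, with the saddle point and the minima on both sides kept as optimised at B3LYP-D3(BJ)/def2-SVP, the barrier in electronic energy above the separated molecules in the gas phase comes to 4.1 kcal/mol at B3LYP-D3(BJ)/def2-SVP, 10.1 kcal/mol at B3LYP/6-31G(d), 8.5 kcal/mol at M06-2X/6-31G(d), 11.9 kcal/mol at M06-2X/def2-TZVP and 9.8 kcal/mol at ωB97M-V/def2-TZVP. And a surrounding medium? For acetonitrile, going from the gas phase to the SMD (solvation model based on density) continuum model of acetonitrile at B3LYP-D3(BJ)/def2-SVP, in electronic energy, moves the barrier, counted from the separated molecules, by 0.2 kcal/mol, which counts as about the same. For toluene, going from the gas phase to the SMD (solvation model based on density) continuum model of toluene at B3LYP-D3(BJ)/def2-SVP, in electronic energy, moves the barrier, counted from the separated molecules, by 0.5 kcal/mol, which counts as about the same.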